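Problem. The amidine `[H]/N=C(/C)N` and the dimethylcyclopropane `CC1CC1C` combine to a single product in the step `[H]/[N:6]=[C:4](/C)N.C[CH:1]1C[CH:3]1[CH3:5]>>C[CH:4](N)[NH:6][CH:1](C)C[CH:3]=[CH2:5]`. How high is the barrier of this step, and what is the position of its transition state? The energies are electronic energies at B3LYP-D3/TZVP in the gas phase, each side as the set optimised it, each molecule on its own: the energies and the saddle point come from the RGD1 data set, which assigned the saddle point to this reaction with a trained classifier and reports no path followed from it at a DFT level. Ours are the bond orders (Wiberg, IAO basis) and the IAO charges, at B3LYP-D3(BJ)/def2-SVP on the set's geometries.

Solution. What has to be known to begin with is which bonds change. Reading the structures side by side, C1-C3 of the three-membered ring breaks and C5-H5 of the methyl group breaks. C1-N6 forms and H5-C4 forms. C3-C5 rises to a double bond and C4-N6 drops to a single bond. The reacting atoms form a ring of six at the saddle point.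

How costly would one judge this from the structures alone? The forecaster reasoned that the carbon-nitrogen double bond reacts in its less natural sense, with nitrogen taking carbon and the amidine carbon taking the hydrogen. It thought that a cyclopropane bond should give up electrons less readily than a true double bond. The forecaster expected the methyl group on C1 and the release of the small ring to help somewhat. It pictured C1-C3 as stretched but not severed, and it expected the nitrogen to be close in on C1.

What does the climb amount to? The calculation finds a 77.6 kcal/mol barrier above the separate reactants. The blind forecast of 49.0 kcal/mol for the barrier lies 28.6 kcal/mol under the calculated value. On the other side of the saddle point stands an 82.1 kcal/mol reverse barrier above the product, and the balance of the two sides is a reaction energy of -4.5 kcal/mol.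

How long are the four bonds at the saddle point? The optimised structure has 1.29 Å for H5-C4 and 2.33 Å for C1-N6 and 1.47 Å for C5-H5 and 2.09 Å for C1-C3 at the transition state. For the ring bond: the forecast of 2.15 Å for C1-C3 is 0.06 Å longer than the calculated value and counts as a hit. The forecast of 2.05 Å for C1-N6 is 0.28 Å shorter than the calculated value.

What position does the saddle point have? On the shares of change: the four forming and breaking bonds have made 54% of their change in bond order on average, and the transition state is central.

Answer: a barrier of 77.6 kcal/mol above the separate reactants at B3LYP-D3/TZVP; a central transition state.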